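The bonds to be made and broken are those between the labelled atoms of `COc1cccc([C@@:8]2(C)[CH2:5][C:6](=O)[N:1]2C)c1>>COc1cccc([C:8](C)=[CH2:5])c1.C[N:1]=[C:6]=O`. As drawn, from left to right, this step is a [2+2] cycloreversion of a beta-lactam to an alkene and an isocyanate.

The left side holds one molecule, `COc1cccc([C@@:8]2(C)[CH2:5][C:6](=O)[N:1]2C)c1`. Its ring has four atoms, one nitrogen and three carbons. C6 is the carbonyl carbon of the lactam, C5 is the ring's methylene carbon, N1 is the amide nitrogen, and C8 is a quaternary carbon. The right side holds two molecules: the alkene `C=C(C)c1cccc(OC)c1` and methyl isocyanate, `CN=C=O`.

Two bonds break. C5-C6 is a carbon-carbon bond, and C8-N1 is a carbon-nitrogen bond. These two share no atom, and with both gone the ring is open and the single molecule has become two. C5 and C8 leave in the alkene, N1 and C6 in the isocyanate.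

No pair of atoms that is unbonded on the left is bonded on the right. What is new on the product side is a second bond between atoms already joined. C5-C8 rises to a double bond in the alkene, and N1-C6 rises to a double bond in the isocyanate.

C8 carries a methyl group and an aryl ring with a methoxy group meta to the point of attachment. It is a stereocentre in the lactam and an alkene carbon, with no stereocentre, in the product. C5 ends as a terminal methylene. N1 carries a methyl group, and C6 carries the oxygen of the isocyanate.

Both reaction energies are taken between the separate, relaxed molecules of the two sides, the reactant side's energy being taken off the product side's; throughout this class one molecule becomes two; the level is B3LYP-D3(BJ)/def2-SVP in the gas phase, for geometries and harmonic frequencies too; ideal gases, 1 atm for each species, 298.15 K: so the free energies are defined; the entropy term is the step's change of entropy times minus the temperature, and entropy that is lost gives that term a plus sign. The electronic reaction energy of this step, 18.8 kcal/mol, becomes 1.5 kcal/mol in free energy: the correction amounts to -17.3 kcal/mol. The entropy term, taken alone, is -14.9 kcal/mol: parting one molecule into two turns vibration into translation and rotation; the remaining -2.4 kcal/mol of the correction comes from zero-point energy and thermal enthalpy. Taking every class together, over 8,900 computed steps in which one molecule becomes two, none larger than 27 non-hydrogen atoms, the median of the corrections is -15.2 kcal/mol and four in five fall between -17.1 kcal/mol and -13.4 kcal/mol; without a class to go by, the rule by the count of molecules gives the estimate: the electronic reaction energy less 15.2 kcal/mol, with a margin of 1.9 kcal/mol. That margin comes from the steps counted, most of which lose a small molecule, and does not hold for every class: many steps that split a molecule take off about 18 kcal/mol. In this class by itself 46 steps are counted: a median correction of -16.8 kcal/mol, with four in five from -17.9 kcal/mol to -16.2 kcal/mol; this step's own correction lies inside that range. The reaction energy in free energy of a further step of this class is estimated as its electronic reaction energy less 16.8 kcal/mol, the margin being 1.1 kcal/mol, that range's farthest reach from its median, which covers at least four in five of the counted steps; what the margin covers is the correction's spread, not the error of a reaction energy. On this step, by the count of molecules alone, 18.8 kcal/mol less 15.2 kcal/mol gives 3.6 kcal/mol, which lies 2.1 kcal/mol from the computed 1.5 kcal/mol: outside the count's margin of 1.9 kcal/mol. Worked with the class's median, 18.8 kcal/mol less 16.8 kcal/mol comes to 2.0 kcal/mol, which lies 0.5 kcal/mol from the computed 1.5 kcal/mol, inside the class's margin of 1.1 kcal/mol; of the two the class's rule lands nearer.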